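`CO[C:4](=[O:5])[CH-:9][N+:7]#[C:1]c1ccc(F)cc1>>CO[c:4]1[o:5][c:1](-c2ccc(F)cc2)[n:7][cH:9]1`

`CCC[C:1]#[N+:7][CH-:9][C:4](OC)=[O:5]>>CCC[c:1]1[n:7][cH:9][c:4](OC)[o:5]1`

As drawn, from left to right, either reaction is a ring closure of a C-acyl nitrile ylide to an oxazole.

The one change between the two structures is the group on C1: the 4-fluorophenyl member has a benzene ring there, with fluorine on the ring carbon opposite the point of attachment, and the propyl member has a straight chain of three carbons. The rest of the two molecules is the same. Each starting molecule is a methyl ester in which C4 bears the methoxy group and the carbonyl oxygen O5. C4 is bonded to C9, which holds one hydrogen and the formal negative charge. C9 is bonded to N7, which holds the formal positive charge, and N7 is triple-bonded to C1. In both reactions the new bond is C1-O5, and no bond breaks. C4-O5 drops to a single bond. C9-C4 rises to a double bond. C1-N7, triple in the drawn ylide, is a ring double bond in a drawing of the product with the double bonds placed. The changed group sits directly on C1, an atom that gains a bond. Each product is an oxazole, a five-membered ring holding one oxygen and one nitrogen. Its ring atoms run O5, C1, N7, C9, C4, with the methoxy group on C4 and hydrogen on C9.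

Either member's barrier starts from the reactant at its lowest located minimum; both kinds of energy are computed on one set of geometries, optimised at B3LYP-D3(BJ)/def2-SVP, with the harmonic frequencies from there; the level and the medium stay the same throughout: B3LYP-D3(BJ)/def2-SVP, in the gas phase; no lower barrier is named where the two lie within 1.0 kcal/mol; for the free energies every molecule counts as an ideal gas at 1 atm and 298.15 K.

In electronic energy the calculation gives 7.1 kcal/mol for the 4-fluorophenyl member and 8.9 kcal/mol for the propyl member; the gap is 1.8 kcal/mol, and the lower barrier is the 4-fluorophenyl member's.

The 4-fluorophenyl member comes to a barrier of 7.9 kcal/mol in free energy, the propyl member to one of 9.4 kcal/mol; the gap is 1.5 kcal/mol, and the lower barrier is the 4-fluorophenyl member's.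

The 4-fluorophenyl member's barrier moves by +0.8 kcal/mol from electronic energy to free energy, the propyl member's by +0.5 kcal/mol; the gap between the two, counted as the propyl member's barrier less the 4-fluorophenyl member's, changes from +1.8 kcal/mol to +1.5 kcal/mol, by 0.3 kcal/mol.

Taking the counted pairs of the class together, 39 pairs of 40 reactions, a single barrier moves by a median of 0.8 kcal/mol, the gap of a pair by a median of 0.4 kcal/mol, signs left aside; eight of ten gaps stay within 0.9 kcal/mol; counted over the 22 pairs whose gap is called in electronic energy: the same order in free energy in 16, the other order in none, too close to call in 6; this pair is among those counted.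

Should a further pair of this class come up, carry the gap over from electronic energy to free energy unchanged and allow 0.9 kcal/mol, which covers eight cases of ten; a single barrier is another matter: its median move, 0.8 kcal/mol, is at least twice the gap's, 0.4 kcal/mol; how true the harmonic treatment is lies outside these numbers.

With 0.3 kcal/mol, the move of this pair's gap lies within the allowance of 0.9 kcal/mol; the order of the two holds, with the 4-fluorophenyl member the lower in electronic energy as in free energy.

How often such an estimate holds was counted on some computed cases of the class; for further cases it may hold less often.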